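The bonds to be made and changed in order stand between the labelled carbons of `N/[CH:7]=[CH:3]/[CH:5]=[CH:2]/O>>N[CH:7]1[CH:2](O)[CH:5]=[CH:3]1`. A carbon-carbon bond forms, a carbon-carbon single bond becomes a double bond and two carbon-carbon double bonds become single bonds: this step and the other members of its class, steps that start from one molecule, taken from a public data set and computed anew, share this pattern of bonds. Of a structure only the changing bonds, and which of them have an atom in common, decide on membership; 10 non-hydrogen atoms is the largest member's size. C2-C7 is the one new bond, and it joins the two ends of the chain. The reactant is an open chain of four carbon atoms in the sequence C7, C3, C5, C2, a butadiene with the double bonds C7-C3 and C2-C5 and the single bond C5-C3 between them. Both double bonds are drawn trans. C7 carries the amino group and one hydrogen, C2 carries the hydroxyl group and one hydrogen, and the inner carbons C3 and C5 carry one hydrogen each and no other substituent. In the same step, C7-C3 drops to a single bond, C2-C5 drops to a single bond, and C5-C3 rises to a double bond. At the saddle point the reacting atoms C2, C5, C3 and C7 form a ring of four atoms. The product is a cyclobutene, a four-membered carbon ring whose one double bond is C5-C3; C7 and C2 are now saturated ring neighbours, C7 bearing the amino group and C2 the hydroxyl group. Barriers from the minimum at the reactant end of the path, in electronic energy, in the gas phase, on geometries optimised at B3LYP-D3(BJ)/def2-SVP. 34.2 kcal/mol at B3LYP-D3(BJ)/def2-SVP, 33.2 kcal/mol at ωB97M-V/def2-TZVP: this step's barrier moves by -1.0 kcal/mol between the two. The class's own record, 388 steps computed alike: a median move of +1.2 kcal/mol, eight of ten from -0.1 kcal/mol to +2.5 kcal/mol: this step lies under the lower end of that span. A median move of +1.2 kcal/mol is less than the scatter around it: the allowance counts for more than the median; the barrier at ωB97M-V/def2-TZVP of a next step computed alike is estimated by its barrier at B3LYP-D3(BJ)/def2-SVP with the class's median added, give or take 1.3 kcal/mol: it held in eight of ten or more of these steps. This step's own barriers, 34.2 kcal/mol at B3LYP-D3(BJ)/def2-SVP and 33.2 kcal/mol at ωB97M-V/def2-TZVP, differ by 1.0 kcal/mol; the sum with the median, 35.4 kcal/mol, is 2.2 kcal/mol off, outside the allowance; here the barrier at B3LYP-D3(BJ)/def2-SVP taken as it is lies nearer than the sum. This step is one of the 388 steps counted.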